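Take `COC(=O)[CH:6]=[N+:9]=[N-:5].Clc1ccccc1C[C:4]#[CH:3]>>COC(=O)[C@@H:6]1[N:9]=[N:5][C:4](Cc2ccccc2Cl)=[CH:3]1`. Two bonds have to be made: C6-C3 joins the diazo carbon to the terminal alkyne carbon, and N5-C4 joins the end nitrogen to the internal alkyne carbon. The drawing shows no bond that breaks outright. C6-N9 drops to a single bond, and C3-C4 passes from a triple to a double bond. C6 carries the ester group, and C4 carries the methylene link to the chlorinated benzene ring. The two new bonds close a five-membered ring of C6, N9, N5, C4 and C3.

The step drawn here, read from left to right, is a 1,3-dipolar cycloaddition of a diazo compound to an alkyne.

The saddle point of this step and the minima on both sides were optimised at B3LYP-D3(BJ)/def2-SVP, and each other level here is a single point on those structures. Two questions are open. How high is the barrier at the level of the geometry? And how far does that number differ from level to level?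

The level is B3LYP-D3(BJ)/def2-SVP in the gas phase, the energies are given in electronic energy and a barrier is counted from the separated molecules, unless something else is named. For the step at hand, the calculation gives a barrier of 14.4 kcal/mol in electronic energy above the separated molecules at B3LYP-D3(BJ)/def2-SVP in the gas phase. The first single point yields a barrier of 14.4 kcal/mol in electronic energy above the separated molecules at PBE0-D3(BJ)/def2-SVP//B3LYP-D3(BJ)/def2-SVP in the gas phase. A second single point, with the same basis set, yields a barrier of 18.8 kcal/mol in electronic energy above the separated molecules at ωB97X-D/def2-SVP//B3LYP-D3(BJ)/def2-SVP in the gas phase. The third, which changes the basis set as well, yields a barrier of 19.5 kcal/mol in electronic energy above the separated molecules at M06-2X/6-311+G(d,p)//B3LYP-D3(BJ)/def2-SVP in the gas phase.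

Now the two ends of the step. The level of the geometry gives a reaction energy of -47.4 kcal/mol in electronic energy between the separate, relaxed molecules of the two sides at B3LYP-D3(BJ)/def2-SVP in the gas phase. The first single point comes to a reaction energy of -55.3 kcal/mol in electronic energy between the separate, relaxed molecules of the two sides at PBE0-D3(BJ)/def2-SVP//B3LYP-D3(BJ)/def2-SVP in the gas phase. The second comes to a reaction energy of -52.8 kcal/mol in electronic energy between the separate, relaxed molecules of the two sides at ωB97X-D/def2-SVP//B3LYP-D3(BJ)/def2-SVP in the gas phase. The third comes to a reaction energy of -46.3 kcal/mol in electronic energy between the separate, relaxed molecules of the two sides at M06-2X/6-311+G(d,p)//B3LYP-D3(BJ)/def2-SVP in the gas phase.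

Each barrier can now be set against the level of the geometry, in the same order. In electronic energy in the gas phase, the change from B3LYP-D3(BJ)/def2-SVP to PBE0-D3(BJ)/def2-SVP//B3LYP-D3(BJ)/def2-SVP moves the barrier, counted from the separated molecules, by 0.0 kcal/mol: the two values count as about the same. For the second single point, in electronic energy in the gas phase, the change from B3LYP-D3(BJ)/def2-SVP to ωB97X-D/def2-SVP//B3LYP-D3(BJ)/def2-SVP raises the barrier, counted from the separated molecules, by 4.4 kcal/mol. For the third, in electronic energy in the gas phase, the change from B3LYP-D3(BJ)/def2-SVP to M06-2X/6-311+G(d,p)//B3LYP-D3(BJ)/def2-SVP raises the barrier, counted from the separated molecules, by 5.1 kcal/mol.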